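We start with what the forecaster can see: the structures, the bonds that change, the level, the medium and the question. What it cannot see is any number from the calculation. Here is the drawing on our board: `N#CC[N:9]=[N+:1]=[N-:2].FC(F)(F)c1ccc(C[C:8]#[CH:3])cc1>>N#CC[n:9]1[n:1][n:2][cH:3][c:8]1Cc1ccc(C(F)(F)F)cc1`.

As drawn, from left to right, this step is a 1,3-dipolar cycloaddition of an azide to an alkyne.

Of the two molecules, partner A is `N#CC[N:9]=[N+:1]=[N-:2]`, which bears N1, N2 and N9, and partner B is `[CH:3]#[C:8]Cc1ccc(C(F)(F)F)cc1`, which bears C3 and C8.

Let us read the drawing slowly. N9 carries the cyanomethyl arm, with the cyano group one methylene away. C8 carries the benzyl group, and the trifluoromethyl group stands para on that benzene ring. C3 is the terminal alkyne carbon and keeps its hydrogen. Two bonds form, N9-C8 and N2-C3, and the product holds a five-membered ring of three nitrogens and two carbons. The benzyl group ends up on the ring carbon next to the nitrogen with the cyanomethyl arm.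

How high is the climb to that ring? The forecaster reasoned that the cyanomethyl group would lower the frontier orbitals of the azide and slightly aid the interaction with the alkyne. It expected the trifluoromethyl group to be too remote from C3 and C8 to matter much for the barrier. The forecaster assumed that the partners would pay for lost rotational and translational freedom, and that this would push the free-energy barrier above the electronic one.

Now the geometry. The forecaster reasoned that placing the benzyl group beside the cyanomethyl arm would make the transition state somewhat asynchronous. It expected N2-C3 to be the shorter of the two partial bonds and N9-C8 the longer. It mistook N2 for the more nucleophilic end of the dipole, which in an azide is the substituted nitrogen, here N9, and it reasoned that C3 would be the freer carbon. The forecaster concluded that the transition state would be central.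

Let us turn to the calculation. For all that comes next, the level is ωB97M-V/def2-TZVP//B3LYP-D3(BJ)/def2-SVP in the gas phase, the energies are given in free energy (harmonic, 1 atm) and a barrier is counted from the complex of the two partners, unless something else is named. We have one saddle point to look at, and it has a single imaginary frequency of 406i cm-1. The calculation gives a 24.4 kcal/mol barrier in free energy (harmonic, 1 atm) above the complex of the two partners at ωB97M-V/def2-TZVP//B3LYP-D3(BJ)/def2-SVP in the gas phase. The blind forecast of 28.0 kcal/mol for the barrier in free energy (harmonic, 1 atm) above the complex of the two partners at ωB97M-V/def2-TZVP//B3LYP-D3(BJ)/def2-SVP in the gas phase lies 3.6 kcal/mol over the calculated value. For the step as a whole we have a reaction energy of -61.5 kcal/mol in free energy (harmonic, 1 atm) between the minima at the two ends of the path at ωB97M-V/def2-TZVP//B3LYP-D3(BJ)/def2-SVP in the gas phase.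

Back to the saddle point and its geometry. The optimised structure has an N9-C8 distance of 2.26 Å at the transition state. The forecast of 2.30 Å for N9-C8 is 0.04 Å longer than the calculated value and counts as a hit. The other forming bond comes in with an N2-C3 distance of 2.10 Å. The forecast of 2.15 Å for N2-C3 is 0.05 Å longer than the calculated value and counts as a hit. For scale, we write beside these an N9-C8 distance of 1.37 Å at the product end of the path and an N2-C3 distance of 1.36 Å.

Now the frontier orbitals of our two molecules. The gap from the HOMO of partner A to the LUMO of partner B at B3LYP-D3(BJ)/def2-SVP, 6.8 eV, is larger than the gap from the HOMO of partner B to the LUMO of partner A at B3LYP-D3(BJ)/def2-SVP, 5.7 eV.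

Next we want a yardstick for electrons and bonds. Here by bond order is meant the Wiberg bond order in the IAO basis, by charge the IAO charge, at B3LYP-D3(BJ)/def2-SVP. Between the partners, partner A has taken up 0.07 e of charge at the transition state, and partner B has given up 0.07 e of charge at the transition state.

How far have the bonds come? On the board we write an N9-C8 bond order of 0.23 at the transition state and an N2-C3 bond order of 0.34. Inside the two partners we find an N9-N1 bond order of 1.46, an N1-N2 bond order of 2.08 and a C8-C3 bond order of 2.53. N9-C8 has covered 19% of the way to its product bond order, and N2-C3 has covered 25% of the way to its product bond order. The two forming bonds have made 22% of their change in bond order on average. The pair shows a synchronicity of 0.86 at the transition state.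

The blind forecast that the transition state would be central does not hold: this is an early transition state.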